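`CC(=O)O/[CH:1]=[CH:9]/[CH:3]=[CH2:6].O=C[C:2](Cl)=[CH2:5]`

Notes on one reaction, four dienes. The dienophile never changes: `[CH2:5]=[C:2](Cl)C=O`, where C2 carries a chlorine and a formyl group and C5 is a plain methylene end. Each diene has a methylene end at C6 and its varied group on C1. The acetoxy member, drawn whole: `CC(=O)O/[CH:1]=[CH:9]/[CH:3]=[CH2:6].O=C[C:2](Cl)=[CH2:5]>>CC(=O)O[C@H:1]1[CH:9]=[CH:3][CH2:6][CH2:5][C@@:2]1(Cl)C=O`. The other three dienes swap the group on C1: `C=C/C=C/COC` is the methoxymethyl member, `C=C/C=C/C1CC1` the cyclopropyl member and `C=C/C=C/c1ccco1` the 2-furyl member.

Shared by all four: two bonds form, C6-C5 and C1-C2, and the reacting atoms form a ring of six atoms at the transition state. C6-C5 joins the two methylene ends. C1-C2 joins the two carbons that bear groups. In the drawn product, C3-C9 rises to a double bond, while C6-C3, C9-C1 and C5-C2 each drop to a single bond. The product is a six-membered carbocycle with chlorine and formyl on C2 and the varied group on C1.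

The variation sits directly on a reacting atom, and there are a few ways to sort it. By the atom bonded to C1: acetoxy puts an oxygen there, and the other three put a carbon. By shape: acetoxy and methoxymethyl are open chains, while cyclopropyl and 2-furyl are rings attached through a ring carbon, one of three atoms and one of five. By oxygen: methoxymethyl and 2-furyl each have an oxygen one atom away from C1, and the cyclopropyl group has none at all.

How high are the barriers, and do they sort along any of these lines? The setting, unless another is named: electronic energy, ωB97M-V/def2-TZVP//B3LYP-D3(BJ)/def2-SVP, the gas phase, with a barrier measured from the separated molecules. Taking the two open chains side by side, the barrier in electronic energy above the separated molecules at ωB97M-V/def2-TZVP//B3LYP-D3(BJ)/def2-SVP in the gas phase for the acetoxy member, 14.1 kcal/mol, and that for the methoxymethyl member, 14.9 kcal/mol, are about the same. Then the two ring groups: the barrier in electronic energy above the separated molecules at ωB97M-V/def2-TZVP//B3LYP-D3(BJ)/def2-SVP in the gas phase for the cyclopropyl member, 13.3 kcal/mol, and that for the 2-furyl member, 12.6 kcal/mol, are about the same. Across the four members, the calculation has a range of 2.3 kcal/mol between the lowest and the highest value of the barrier in electronic energy above the separated molecules at ωB97M-V/def2-TZVP//B3LYP-D3(BJ)/def2-SVP in the gas phase in the series.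

Next, the saddle points. Of C6-C5 and C1-C2, which has come further? Bond orders are Wiberg bond orders in the IAO basis, at B3LYP-D3(BJ)/def2-SVP. The transition state is early in all four members. For the group with oxygen on C1, C6-C5 stands at 48% of its change in bond order at the transition state of the acetoxy member, and C1-C2 stands at 14% of its change in bond order. The ether side chain gives this: C6-C5 stands at 48% of its change in bond order at the transition state of the methoxymethyl member, and C1-C2 stands at 17% of its change in bond order. Among the ring groups, the two forming bonds have made 31% of their change in bond order on average at the transition state of the cyclopropyl member, and the two forming bonds have made 30% of their change in bond order on average at the transition state of the 2-furyl member. In the furan-bearing diene specifically, at the transition state of the 2-furyl member, C1-C2 is less advanced than C6-C5.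

How evenly do the two new bonds change from member to member? In rising order of the synchronicity at the transition state: the 2-furyl member, 0.41, and the cyclopropyl member, 0.43, and the acetoxy member, 0.46, about the same; the methoxymethyl member, 0.53.

Now the reaction energies. In rising order of the reaction energy in electronic energy between the separate, relaxed molecules of the two sides at ωB97M-V/def2-TZVP//B3LYP-D3(BJ)/def2-SVP in the gas phase: the methoxymethyl member, -49.4 kcal/mol; the acetoxy member, -46.6 kcal/mol, and the cyclopropyl member, -46.4 kcal/mol, about the same; the 2-furyl member, -43.1 kcal/mol. Does the reaction energy go along with the barrier here? Among the four members, in every pair that differs in both, the lower barrier in electronic energy above the separated molecules at ωB97M-V/def2-TZVP//B3LYP-D3(BJ)/def2-SVP in the gas phase goes with the higher reaction energy between the separate, relaxed molecules of the two sides.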